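Bonds to make and rework in `CO/[C:6](C)=[N:4]/[CH:1]=[CH:2]/C>>CO[C:6]1(C)[N:4]=[CH:1][CH:2]1C`: C6-C2, C1-C2, C1-N4 and C6-N4. Sorted by what happens to the bonds, this step stands with steps that start from one molecule, from a public data set, recomputed at one level, in which likewise a carbon-carbon bond forms, a carbon-nitrogen single bond becomes a double bond, a carbon-carbon double bond becomes a single bond and a carbon-nitrogen double bond becomes a single bond. In the steps of one class the same bonds change and the same ones share an atom; the members have at most 10 non-hydrogen atoms.

Note to self, start with the reactant: an open-chain azadiene whose backbone runs C6, N4, C1, C2. C6 carries a methoxy group and a methyl group and is double-bonded to N4. N4 has no hydrogen and is joined to C1 by a single bond. C1 carries one hydrogen and is double-bonded to C2, and C2 carries one hydrogen and a methyl group. The two ends of that backbone, C6 and C2, are the atoms to be joined: C6-C2 forms, and it is the only new bond between atoms that were apart in the reactant. Inside the backbone, C6-N4 drops to a single bond, C1-N4 rises to a double bond and C1-C2 drops to a single bond. The product is an isomer of the reactant, a four-membered ring of C6, N4, C1 and C2. In that ring C6 now bears four single bonds, to the methoxy oxygen, the methyl group, N4 and C2, and C2 now bears a ring bond to C6 beside its hydrogen and methyl group.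

In this class one molecule passes through the saddle point; level, geometries and harmonic frequencies: B3LYP-D3(BJ)/def2-SVP, gas phase; both barriers count from the minimum at the reactant end of the path. At absolute zero the vibrations still hold energy, the zero-point energy; its change up to the saddle point corrects the electronic barrier. This step has an electronic barrier of 42.6 kcal/mol; with zero-point energy it stands at 41.4 kcal/mol: a correction of -1.2 kcal/mol. Over 190 counted steps of the class: a median correction of -0.9 kcal/mol, -1.7 kcal/mol to -0.4 kcal/mol for four in five; this step's correction lies inside that range. The rule to carry over: electronic barrier less 0.9 kcal/mol gives the barrier with zero-point energy, within 0.8 kcal/mol for at least four in five counted steps. On this step the rule predicts 41.7 kcal/mol, the calculation finds 41.4 kcal/mol, 0.3 kcal/mol away, inside the margin.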